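The bonds to be made and broken are read from the labels of `CN(C)C(=O)[C:7]1=[C:2](C)[CH2:3][S:9](=O)(=O)[CH2:5]1>>CN(C)C(=O)[C:7]([C:2](C)=[CH2:3])=[CH2:5].O=[S:9]=O`.

As drawn, from left to right, this step is a cheletropic loss of sulfur dioxide from a 3-sulfolene to a diene.

Which bonds have to break? C5-S9 and C3-S9 are the two bonds that tie the sulfur to the ring, and both are lost in the same step.

Which bonds have to be made? No pair of atoms that stands apart in the reactant is joined in the products. The change lies in the orders of bonds already there: C5-C7 rises to a double bond, C2-C3 rises to a double bond, and C7-C2 drops to a single bond.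

What is the reactant? `C[C:2]1=[C:7](C(=O)N(C)C)[CH2:5][S:9](=O)(=O)[CH2:3]1` is a five-membered ring of four carbons and one sulfur. In this ring, S9 bears two oxygen atoms and the two methylene carbons C3 and C5, and the remaining ring atoms, C2 and C7, carry the ring's double bond.

What sits at the reacting atoms? C2 bears a methyl group. C7 bears the dimethylamide group, attached through its carbonyl carbon. C3 and C5 each carry two hydrogens and no substituent, and they differ in their neighbours: C3 is bonded to the methyl-bearing C2, C5 to the amide-bearing C7.

What comes out? S9 leaves with its two oxygen atoms as `O=S=O`, and it now bears no carbon. The open-chain diene `[CH2:3]=[C:2](C)[C:7](=[CH2:5])C(=O)N(C)C` has two new carbon-carbon double bonds, and C3 and C5 are its methylene ends.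

Gas phase, electronic energies, barriers from the reactant at its lowest located minimum; the geometries come from B3LYP-D3(BJ)/def2-SVP.

This step's barrier is 21.1 kcal/mol at B3LYP/def2-SVP and 20.6 kcal/mol at B3LYP-D3(BJ)/def2-SVP: it moves by -0.5 kcal/mol.

Over 477 steps of the class, computed alike, that change has a median of 0.0 kcal/mol; its middle eight tenths run from -1.0 kcal/mol to +1.1 kcal/mol: this step lies inside that span.

The class's median move, 0.0 kcal/mol, is small: what counts on a next step of this class computed alike is the allowance: the barrier at B3LYP/def2-SVP with the median added came within 1.1 kcal/mol of the barrier at B3LYP-D3(BJ)/def2-SVP in eight of ten or more of these steps.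

On this step itself 21.1 kcal/mol with the median added gives 21.1 kcal/mol, 0.5 kcal/mol from the 20.6 kcal/mol at B3LYP-D3(BJ)/def2-SVP: within that allowance. On the same geometries the more reliable ωB97M-V/def2-TZVP gives this step a barrier of 35.5 kcal/mol.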